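Two groups mark the reacting atoms in `CC(C)(C)[S:5][O:7][CH2:6][C:9]#[C:8]C#N>>CC(C)(C)[S@@:5](=[O:7])[C:8](C#N)=[C:9]=[CH2:6]`: a tert-butyl group on S5 and a cyano group on C8.

As drawn, from left to right, this step is a [2,3]-sigmatropic rearrangement of a propargylic sulfenate to an allenyl sulfoxide.

The reactant is an open chain in which S5 is singly bonded to O7, O7 to the methylene carbon C6, and C6 to the alkyne carbon C9, with C9 triply bonded to C8. The product is an allene: its three carbons are C8, C9 in the middle and the terminal methylene carbon C6, and its sulfoxide sulfur S5 is attached at C8. One new bond stands on the product side, C8-S5, which joins the sulfur to the carbon bearing the cyano group. The bond C6-O7 is gone, and C9 is the one remaining neighbour of C6 apart from its two hydrogens. S5 has three neighbours in the product, the tert-butyl carbon, O7 and C8, and O7 is bonded to S5 alone. O7-S5 rises to a double bond, C9-C6 rises to a double bond, and C8-C9, triple in the reactant, is a double bond in the product. The product is drawn with a defined configuration at S5, which the reactant lacks.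

By reaction energy is meant the difference between the reactant and the product, each at its lowest located minimum; the comparison is of electronic energies in the gas phase; the geometries come from B3LYP-D3(BJ)/def2-SVP and stay the same at both levels. For this step the calculation gives a reaction energy of -0.7 kcal/mol at M06-2X/def2-TZVP and of -3.7 kcal/mol at ωB97M-V/def2-TZVP; the shift is -3.0 kcal/mol. Within the class, over 138 counted steps, shifts run from -3.4 kcal/mol to -1.9 kcal/mol in eight cases of ten, with a median of -2.6 kcal/mol; among those counted, this step lies inside that span. With a further step of this class in hand, the estimate of the reaction energy at ωB97M-V/def2-TZVP is the value at M06-2X/def2-TZVP less 2.6 kcal/mol, allowing 0.8 kcal/mol, as far as that span reaches from the median; what the margin covers is the shift's spread among the counted steps, not the error of either level. For this step the rule yields -0.7 kcal/mol less 2.6 kcal/mol, that is -3.3 kcal/mol; at ωB97M-V/def2-TZVP the calculation gives -3.7 kcal/mol; the two values lie 0.4 kcal/mol apart, inside the margin; taken over unchanged, the value at M06-2X/def2-TZVP would lie 3.0 kcal/mol from the one at ωB97M-V/def2-TZVP.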